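What does the reaction `CC[C:3](=[O:7])[CH:6]=[C:10]=[O:1].[CH:5]#[CH:8]>>CC[c:3]1[o:7][cH:5][cH:8][c:10](=[O:1])[cH:6]1` join, and which bonds change between its labelled atoms?

As drawn, from left to right, this step is a [4+2] cycloaddition of an alpha-oxoketene with an alkyne to a 4H-pyran-4-one.

On the left, the ketone carbon C3 of `CC[C:3](=[O:7])[CH:6]=[C:10]=[O:1]` carries the ethyl group, and O7 is the oxygen of that ketone. C6, with one hydrogen on it, stands between the ketone group and the ketene group, whose central carbon is C10 and whose oxygen is O1. The alkyne `[CH:5]#[CH:8]` has one hydrogen on each of its carbons, C5 and C8. On the right stands one molecule, `CC[c:3]1[cH:6][c:10](=[O:1])[cH:8][cH:5][o:7]1`, a six-membered ring with one oxygen in it, the ethyl group on C3 and the ring carbonyl oxygen O1 on C10. Two bonds are new: O7-C5 forms and C10-C8 forms, and these two close the ring. No drawn bond breaks. O7-C3 drops to a single bond, C6-C10 drops to a single bond, C3-C6 rises to a double bond, and the triple bond C5-C8 drops to a double bond.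

Both reaction energies are taken between the separate, relaxed molecules of the two sides, the reactant side's energy being taken off the product side's; throughout this class two molecules become one; geometries, harmonic frequencies and energies are all computed at B3LYP-D3(BJ)/def2-SVP in the gas phase; 298.15 K, every species an ideal gas at 1 atm. A correction of +18.2 kcal/mol leads from this step's reaction energy of -64.2 kcal/mol in electronic energy to -46.0 kcal/mol in free energy. Two molecules end as one, so free motion has turned into vibration: the entropy term alone comes to +13.7 kcal/mol; zero-point energy and thermal enthalpy make up the other +4.5 kcal/mol of the correction. Across all classes, over 22,021 computed steps in which two molecules become one (none larger than 28 non-hydrogen atoms), the median correction is +18.1 kcal/mol, four in five from +16.1 kcal/mol to +19.7 kcal/mol; so a step of no known class is estimated by its electronic reaction energy plus 18.1 kcal/mol, with 2.0 kcal/mol as the margin. That count is mostly of cycloadditions, though, and a whole class of any kind can lie outside its margin, often at about 15 kcal/mol. Counting this class alone, 277 steps give a median correction of +18.8 kcal/mol, four in five between +17.5 kcal/mol and +20.1 kcal/mol; this step lies inside that range. The reaction energy in free energy of a further step of this class is estimated by its electronic reaction energy plus 18.8 kcal/mol, the margin being 1.3 kcal/mol (how far that range reaches from its median); a margin here is on the correction alone, not on the reaction energy's own accuracy. This step by the coarser rule: -46.1 kcal/mol, against -46.0 kcal/mol from the calculation, a gap of 0.1 kcal/mol, inside that rule's margin of 2.0 kcal/mol. The class's rule yields -64.2 kcal/mol plus 18.8 kcal/mol, that is -45.4 kcal/mol, and leaves 0.6 kcal/mol to the computed -46.0 kcal/mol: inside the class's margin of 1.3 kcal/mol; here the coarser rule comes nearer.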